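`C/[CH:4]=[CH:3]/[CH2:7][O:5]/[CH:9]=[CH:2]\CC#N`

Six atoms carry all the change: C4, C3, C7, O5, C9 and C2. At the saddle point they form a ring of six atoms, a chair. I read the start from `C/[CH:4]=[CH:3]/[CH2:7][O:5]/[CH:9]=[CH:2]\CC#N`. C4 and C3 share a double bond. C3 holds the methylene C7. C7 hangs on O5. O5 sits on C9, and C9 is doubly bonded to C2. C2 carries the chain that ends in the cyano group. C4 carries a methyl group.

Now the end, `C[C@H:4]([CH:3]=[CH2:7])[C@@H:2](CC#N)[CH:9]=[O:5]`. C2-C4 forms. O5-C7 breaks. C9-O5 rises to a double bond, and that gives the aldehyde. C7-C3 rises to a double bond, and that gives the vinyl group. C2-C9 drops to a single bond. C3-C4 drops to a single bond. One bond forms, one breaks, all in the same step. C2 and C4 become stereocentres.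

The saddle point and the minima on both sides were optimised at B3LYP-D3(BJ)/def2-SVP. The other levels are single points on those structures. I fix the convention now: what follows is electronic energy at B3LYP-D3(BJ)/def2-SVP in the gas phase wherever nothing else is named, with each barrier counted from the reactant at its lowest located minimum.

What is open? How high is the barrier? How does the number differ when I name another level? Which way does each shift go, and by how much?

Shifts come before barriers. I start with the level nearest in name. In the calculation, going from B3LYP-D3(BJ)/def2-SVP to B3LYP/6-31G(d)//B3LYP-D3(BJ)/def2-SVP, in electronic energy in the gas phase, raises the barrier, counted from the reactant at its lowest located minimum, by 3.9 kcal/mol. Next level. Here going from B3LYP-D3(BJ)/def2-SVP to M06-2X/6-311+G(d,p)//B3LYP-D3(BJ)/def2-SVP, in electronic energy in the gas phase, raises the barrier, counted from the reactant at its lowest located minimum, by 5.4 kcal/mol. Two levels remain. For this saddle point, going from B3LYP-D3(BJ)/def2-SVP to ωB97X-D/def2-SVP//B3LYP-D3(BJ)/def2-SVP, in electronic energy in the gas phase, raises the barrier, counted from the reactant at its lowest located minimum, by 7.0 kcal/mol. Finally, going from B3LYP-D3(BJ)/def2-SVP to ωB97M-V/def2-TZVP//B3LYP-D3(BJ)/def2-SVP, in electronic energy in the gas phase, raises the barrier, counted from the reactant at its lowest located minimum, by 5.7 kcal/mol.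

Now the barriers themselves. The geometry's own level yields a barrier of 26.6 kcal/mol in electronic energy above the reactant at its lowest located minimum at B3LYP-D3(BJ)/def2-SVP in the gas phase. The single point next in line comes out as a barrier of 30.5 kcal/mol in electronic energy above the reactant at its lowest located minimum at B3LYP/6-31G(d)//B3LYP-D3(BJ)/def2-SVP in the gas phase. After that I have a barrier of 32.0 kcal/mol in electronic energy above the reactant at its lowest located minimum at M06-2X/6-311+G(d,p)//B3LYP-D3(BJ)/def2-SVP in the gas phase. The computed value then is a barrier of 33.6 kcal/mol in electronic energy above the reactant at its lowest located minimum at ωB97X-D/def2-SVP//B3LYP-D3(BJ)/def2-SVP in the gas phase. The list of barriers closes with a barrier of 32.3 kcal/mol in electronic energy above the reactant at its lowest located minimum at ωB97M-V/def2-TZVP//B3LYP-D3(BJ)/def2-SVP in the gas phase.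

The reaction energies remain. How does the product side stand against the reactant? The optimised structures yield a -14.5 kcal/mol reaction energy in electronic energy between the separate, relaxed molecules of the two sides at B3LYP-D3(BJ)/def2-SVP in the gas phase. For comparison I note a -15.5 kcal/mol reaction energy in electronic energy between the separate, relaxed molecules of the two sides at ωB97M-V/def2-TZVP//B3LYP-D3(BJ)/def2-SVP in the gas phase.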